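`c1ccc([N+:1](=[CH2:2])[O-:5])cc1.NC(=O)[CH:8]=[CH2:9]>>NC(=O)[C@H:8]1[CH2:2][N:1](c2ccccc2)[O:5][CH2:9]1`

`CC[N+:1](=[CH2:2])[O-:5].NC(=O)[CH:8]=[CH2:9]>>CC[N:1]1[CH2:2][C@@H:8](C(N)=O)[CH2:9][O:5]1`

The pair shown is made of two reactions of a single class: from left to right as drawn, a 1,3-dipolar cycloaddition of a nitrone to an alkene each time.

The phenyl member and the ethyl member share their alkene, in which C8 is double-bonded to C9 and C8 carries a carbamoyl group. That alkene stands on each left-hand side beside a nitrone, whose N1 bears a positive formal charge, is double-bonded to the methylene carbon C2 and carries O5 with a negative formal charge. Each right-hand side is one neutral molecule holding a ring of five atoms: N1, C2, C8, C9 and O5. Two bonds form in both reactions, the new bonds C2-C8 and O5-C9. C2-N1 drops to a single bond, C8-C9 likewise, and the two formal charges are gone. The one group changed stands on N1: a phenyl ring in the phenyl member, an ethyl group in the ethyl member. On the left-hand side that group sits directly on N1, one end of C2-N1. On the right-hand side it sits on the ring nitrogen N1, next to C2 and O5, the two atoms of the nitrone part that carry the new bonds.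

Both reaction energies are defined alike: the difference between the separate, relaxed molecules of the two sides, with the left-hand side subtracted; which member has the lower, that is the more negative, reaction energy is said only for differences above 1.0 kcal/mol; only the level changes; the reaction energies stay electronic and in the gas phase; the four numbers rest on the structures optimised at B3LYP-D3(BJ)/def2-SVP. The phenyl member has a reaction energy of -36.9 kcal/mol at B3LYP-D3(BJ)/def2-SVP, the ethyl member one of -32.4 kcal/mol: the phenyl member is lower in reaction energy by 4.5 kcal/mol. The reaction energies at B3LYP-D3(BJ)/def2-TZVP are -28.9 kcal/mol (the phenyl member) and -25.3 kcal/mol (the ethyl member), so that the phenyl member lies 3.6 kcal/mol lower. The difference, the ethyl member's reaction energy less the phenyl member's, is what a formal exchange would cost or give: the ethyl member's reaction forwards together with the phenyl member's backwards. Putting B3LYP-D3(BJ)/def2-TZVP in place of B3LYP-D3(BJ)/def2-SVP shifts the phenyl member's reaction energy by +8.0 kcal/mol and the ethyl member's by +7.1 kcal/mol; that takes the difference from +4.5 kcal/mol to +3.6 kcal/mol: a change of 0.9 kcal/mol. For this class the count runs over 286 pairs, which draw on 353 reactions: the median sizes are 7.1 kcal/mol for the shift of a reaction energy and 0.6 kcal/mol for the change of a difference; in eight pairs out of ten the change stays at 1.1 kcal/mol or less; for the 195 pairs that can be ranked at B3LYP-D3(BJ)/def2-SVP, the ranking at B3LYP-D3(BJ)/def2-TZVP is the same in 176, reversed in none and too close to call in 19; this pair is part of that count. Given a further pair from this class, the difference at B3LYP-D3(BJ)/def2-SVP serves as the estimate at B3LYP-D3(BJ)/def2-TZVP, to within 1.1 kcal/mol eight times out of ten; the ranking is kept in 176 of 195 ranked pairs; one reaction energy alone shifts by 7.1 kcal/mol in the median, at least double the 0.6 kcal/mol of a difference; the accuracy of either level is not what these counts test. Carried over unchanged, this pair's difference would be off by 0.9 kcal/mol, within the 1.1 kcal/mol allowed; and the phenyl member keeps the lower reaction energy from B3LYP-D3(BJ)/def2-SVP to B3LYP-D3(BJ)/def2-TZVP.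

How often such an estimate holds was counted on some computed cases of the class; for further cases it may hold less often.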